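Take the step as drawn, `N#CC[N:2]=[N+:6]=[N-:3].CCO[C:8]#[CH:1]>>CCO[c:8]1[n:2](CC#N)[n:6][n:3][cH:1]1`, and look at the groups on and next to the reacting atoms. On the left you have two molecules. In the azide, N2 carries a methylene group, and that methylene group carries a cyano group, so the cyano group stands one carbon away from the azide chain. In the alkyne, C8 carries an ethoxy group through its oxygen, and C1 carries a single hydrogen. As drawn, from left to right, this step is a 1,3-dipolar cycloaddition of an azide to an alkyne.

Which atoms are you watching? Three nitrogens in a row and two carbons. N2 is the substituted end of the azide chain, N6 is its middle atom with a formal plus charge, and N3 is its bare end with a formal minus charge. C8 and C1 are the two carbons of the triple bond. Which end meets which? Read it off the labels: N2 meets C8, and N3 meets C1. So two bonds form, N2-C8 and N3-C1. What of the bonds already there? N2-N6 and N6-N3 are drawn double in the azide, C8-C1 is drawn triple in the alkyne, and all three are ring bonds in the product.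

And the product? It holds one new ring of five atoms, three nitrogens and two carbons. The cyanomethyl group stands on N2, the ethoxy group on C8 and the hydrogen on C1, while N6 and N3 carry no substituent.

Gas phase, electronic energies, barriers from the separated molecules; the geometries come from B3LYP-D3(BJ)/def2-SVP. 11.5 kcal/mol at B3LYP-D3(BJ)/def2-SVP, 15.5 kcal/mol at B3LYP-D3(BJ)/def2-TZVP: this step's barrier moves by +4.0 kcal/mol between the two. The class's own record, 131 steps computed alike: a median move of +3.6 kcal/mol, eight of ten from +3.0 kcal/mol to +4.9 kcal/mol: this step lies inside that span. For a next step of this class computed alike: add the class's median to the barrier at B3LYP-D3(BJ)/def2-SVP and allow for 1.3 kcal/mol: in eight of ten or more of these steps the sum lay that near the barrier at B3LYP-D3(BJ)/def2-TZVP. This step's own sum, 15.1 kcal/mol, misses its barrier at B3LYP-D3(BJ)/def2-TZVP by 0.4 kcal/mol: within the allowance; with nothing added the two barriers lie 4.0 kcal/mol apart; this step is itself among the 131 steps counted.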